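Start with what is drawn in `C=[C-:8][C@H](C=O)[C:3]#[NH+]`. One central carbon carries three groups: a formyl group, a protonated nitrile whose carbon is C3, and a vinyl unit whose inner carbon, C8, bears the formal negative charge and keeps a double bond to a methylene end. The formal positive charge is drawn on the nitrogen attached to C3. C3 and C8 hang on the same carbon, so joining them closes a small ring. In the product `[H]/N=[C:3]1\C(C=O)[C:8]1=C` the ring carries a methylene group and an imine outside it, and both formal charges are gone. Only one bond is new: C3-C8 forms, while the triple bond from C3 to nitrogen drops to a double bond.

The forecaster reasoned that opposite charges sitting this close should collapse into a covalent bond with a great release of energy. It reasoned that the saddle point would therefore come while the new bond is still long. The forecaster expected a low climb, which it thought would come from bending the two groups toward each other and from starting to bend the nitrile carbon out of line.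

How close are the two carbons at the top of the path? The optimised saddle point, where C3, C8 and the central carbon make a ring of three, has C3-C8 measuring 1.90 Å at the transition state, against C3-C8 measuring 1.41 Å at the product end of the path. On that distance, the blind forecast of 2.25 Å for C3-C8 at the transition state is 0.35 Å longer than the calculated value. For what comes next, the charges are IAO charges and the bond orders are of Wiberg's kind, in the IAO basis, at B3LYP-D3(BJ)/def2-SVP. The new bond shows a C3-C8 bond order of 0.66 at the transition state, and C3-C8 has made 32% of its change in bond order. By the calculation's own sorting, this is an early transition state, and the path runs in one stage.

Now the energies, for which the level is ωB97M-V/def2-TZVP//B3LYP-D3(BJ)/def2-SVP in the gas phase and the energies are given in electronic energy, unless something else is named; a barrier is counted from the minimum at the reactant end of the path. The climb comes out as a barrier in electronic energy above the minimum at the reactant end of the path at ωB97M-V/def2-TZVP//B3LYP-D3(BJ)/def2-SVP in the gas phase that comes to 5.4 kcal/mol. The blind forecast of 5.0 kcal/mol for the barrier in electronic energy above the minimum at the reactant end of the path at ωB97M-V/def2-TZVP//B3LYP-D3(BJ)/def2-SVP in the gas phase lies 0.4 kcal/mol under the calculated value and counts as a hit. Ring closure ends with a reaction energy in electronic energy between the minima at the two ends of the path at ωB97M-V/def2-TZVP//B3LYP-D3(BJ)/def2-SVP in the gas phase that comes to -44.9 kcal/mol.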